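Given `[CH:2]#[N+:3][NH-:4].C[C:7](C(=O)C(F)(F)F)=[CH2:6]>>C[C@:7]1(C(=O)C(F)(F)F)[CH:2]=[N:3][NH:4][CH2:6]1`, the forecaster pictured a linear dipole meeting an alkene that should be strongly electron-poor. The step drawn here, read from left to right, is a 1,3-dipolar cycloaddition of a nitrile imine to an alkene. Partner A is `[CH:2]#[N+:3][NH-:4]`, which bears C2, N3 and N4, and partner B is `[CH2:6]=[C:7](C)C(=O)C(F)(F)F`, which bears C6 and C7. In the drawn product C2-C7 and N4-C6 are the new bonds, and they close a ring of five atoms: C2, N3, N4, C6 and C7. C7 carries a methyl group and a carbonyl group that bears a trifluoromethyl group, while C6 is the methylene end of the alkene.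

The forecaster thought of C2 as a carbene-like carbon and of N4 as a nucleophilic, amide-like nitrogen. It reasoned that N4 would pair with the electrophilic methylene end C6. It expected N4-C6 to be the shorter of the two forming bonds at the transition state. It reasoned that C2-C7 would be the longer one, because C7 would be the better-stabilised end of the polarised alkene and would carry two substituents. It argued that the main cost in free energy would be the loss of translational and rotational freedom as the two molecules merged. It concluded that a strongly exergonic step should reach its transition state early, with long forming bonds.

The calculation locates a saddle point with a single imaginary frequency of 369i cm-1. The path runs in one stage. The path treated here is s-trans: the carbonyl group on C7 has its oxygen on the side of its bond to C7 away from the double bond C7-C6. The optimised structure has a C2-C7 distance of 2.42 Å at the transition state; the forecast of 2.45 Å for C2-C7 was 0.03 Å too long, which counts as a hit. The contact at the nitrogen end comes in as an N4-C6 distance of 2.21 Å, and the forecast of 2.20 Å for N4-C6 was 0.01 Å too short, which counts as a hit. Next come a C2-C7 distance of 1.54 Å at the product end of the path and an N4-C6 distance of 1.47 Å.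

A distance is one measure of progress and a bond order another. Charges are IAO charges and bond orders are Wiberg bond orders in the IAO basis, at B3LYP-D3(BJ)/def2-SVP. At the saddle point the forming bonds show a C2-C7 bond order of 0.19 at the transition state and an N4-C6 bond order of 0.31. The bonds inherited from the two molecules show a C2-N3 bond order of 2.18, a C7-C6 bond order of 1.54 and an N3-N4 bond order of 1.45. C2-C7 has covered 20% of the way to its product bond order, and N4-C6 has covered 30% of the way to its product bond order. The two forming bonds have made 25% of their change in bond order on average. Now the position of the saddle point on the path. The blind forecast that the transition state would be early holds: the transition state is early. Charge moves between the molecules as well: partner A has given up 0.13 e of charge at the transition state, and partner B has taken up 0.13 e of charge at the transition state.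

The energies remain. Unless something else is named, an energy here is a free energy (low modes after Grimme, 1 atm) at ωB97M-V/def2-TZVP on geometries from B3LYP-D3(BJ)/def2-SVP in the gas phase and a barrier is counted from the separated molecules. Across the frontier orbitals of the two partners, the gap from the HOMO of partner B to the LUMO of partner A at B3LYP-D3(BJ)/def2-SVP, 7.2 eV, is larger than the gap from the HOMO of partner A to the LUMO of partner B at B3LYP-D3(BJ)/def2-SVP, 4.1 eV. The overall change is a -44.1 kcal/mol reaction energy at ωB97M-V/def2-TZVP//B3LYP-D3(BJ)/def2-SVP in the gas phase, in free energy (low modes after Grimme, 1 atm), between the separate, relaxed molecules of the two sides. The climb is the last question. On the geometries optimised at B3LYP-D3(BJ)/def2-SVP, the saddle point's and those of the minima on both sides, the barrier in free energy (low modes after Grimme, 1 atm) above the separated molecules in the gas phase comes to 13.4 kcal/mol at B3LYP-D3(BJ)/def2-SVP, 14.1 kcal/mol at M06-2X/6-31G(d), 17.0 kcal/mol at ωB97X-D/6-311+G(d,p), 16.0 kcal/mol at ωB97X-D/def2-SVP and 17.0 kcal/mol at ωB97M-V/def2-TZVP. The blind forecast of 21.0 kcal/mol for the barrier in free energy (low modes after Grimme, 1 atm) above the separated molecules at ωB97M-V/def2-TZVP//B3LYP-D3(BJ)/def2-SVP in the gas phase was 4.0 kcal/mol too high.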